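Notes to self on this cycloaddition, starting at the reactant end with both partners still intact. The three-atom partner is `[CH:3]#[N+:8][NH-:9]`: C3 is a terminal carbon with one hydrogen, drawn with a triple bond to N8, which carries the formal positive charge, and N8 is joined to N9, an anionic nitrogen with one hydrogen. The other partner is `C1CC([CH:7]=[CH2:1])C1`: a vinyl group, C7 and C1, where C7 hangs on a four-membered carbon ring and C1 is the free methylene end. The product is `C1CC([C@@H:7]2[CH:3]=[N:8][NH:9][CH2:1]2)C1`.

Reading the two sides against each other: C3-C7 forms and N9-C1 forms, so the ends of the three-atom unit are tied to the ends of the alkene. The result is a five-membered heterocycle with the cyclobutyl group still on C7. C3-N8 drops to a double bond. C7-C1 drops to a single bond. At the saddle point the reacting atoms form a ring of five atoms. C7 becomes a stereocentre in the product.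

Questions to carry along the path. Where do the atoms of the two new bonds stand near the start of the stretch, and what is the energy there? Where on the path does the transition state lie? How high is the barrier? At what point does each new bond reach the midpoint of its change? Does the path show any break in its course?

Conventions, so I do not mix things up later: the level is B3LYP-D3(BJ)/def2-SVP in the gas phase and the energies are given in electronic energy, unless something else is named; a barrier is counted from the complex of the two partners. Also, bond orders are Wiberg bond orders in the IAO basis.

Start of the stretch. The things to look at are the two contacts across the gap between the partners, carbon to carbon on one side and nitrogen to carbon on the other. In the calculation, at 4% of the stretch of the path in which the bonds change the electronic energy at B3LYP-D3(BJ)/def2-SVP in the gas phase is 6.1 kcal/mol above the complex of the two partners, with C3-C7 at 2.71 Å (bond order 0.06), N9-C1 at 2.70 Å (0.06).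

Next thing to look for is the top of the profile. The transition state comes at 35% of the stretch of the path in which the bonds change. On its character, judged by how far the bond changes have come, the transition state is early. The optimised saddle point corresponds to a barrier of 10.4 kcal/mol in electronic energy above the complex of the two partners at B3LYP-D3(BJ)/def2-SVP in the gas phase. A single point on the same geometry yields a barrier of 12.0 kcal/mol in electronic energy above the complex of the two partners at ωB97M-V/def2-TZVP//B3LYP-D3(BJ)/def2-SVP in the gas phase.

Past the top, keep watching the same two contacts and their bond orders. Computed here, at 48% of the stretch of the path in which the bonds change the electronic energy at B3LYP-D3(BJ)/def2-SVP in the gas phase is 8.0 kcal/mol above the complex of the two partners, with C3-C7 at 2.13 Å (bond order 0.45), N9-C1 at 2.28 Å (0.40).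

Now the midpoints of the two new bonds. C3-C7 reaches half of its change at 51% of the stretch of the path in which the bonds change, and N9-C1 reaches half of its change at 55% of that stretch.

On the overall course, the path runs in one stage.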